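Question: for the addition of `CC[N+:4](=[CH2:3])[O-:5]` to `C[C:6]#[C:8]Br`, which gives `CC[N:4]1[CH2:3][C:8](Br)=[C:6](C)[O:5]1`, describe how the bonds change along the computed path, where the transition state lies and how high the barrier is.

Answer. Start with the groups on the reacting atoms. In the first partner, C3 is a methylene end that carries only hydrogens and is drawn with a double bond to N4. N4 bears an ethyl group and a formal positive charge. O5 is attached to N4 alone and bears the formal negative charge. In the second partner, C6 and C8 are joined by a triple bond; C6 carries a methyl group and C8 carries the bromine atom.

The product is a ring of five atoms as drawn, made of N4, C3, C8, C6 and O5. Two bonds form: C3-C8 is a new bond between the methylene end and the carbon that holds bromine, and O5-C6 is a new bond between the oxygen and the carbon that holds methyl. C3-N4 drops to a single bond. The triple bond C8-C6 is drawn as a double bond in the product, with bromine and methyl still on its two ends. Both formal charges are gone in the product. At the transition state the reacting atoms form a ring of five atoms.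

The drawing leaves several things open. How many stages does the path have? Where on it does the transition state lie? At which points do the two new bonds reach the middle of their change? How high is the barrier?

Two conventions are needed for what comes next: bond orders are Wiberg bond orders in the IAO basis, and unless something else is named, an energy here is an electronic energy at B3LYP-D3(BJ)/def2-SVP in the gas phase, and a barrier is counted from the complex of the two partners.

On the number of stages, the path has a single stage.

Now walk along the path from the reactant end, watching the two gaps that close the ring, from C3 to C8 and from O5 to C6. In the calculation, 2% into the stretch of the path in which the bonds change, the electronic energy at B3LYP-D3(BJ)/def2-SVP in the gas phase stands at 7.4 kcal/mol above the complex of the two partners; C3-C8 is 2.69 Å long (bond order 0.06), O5-C6 is 2.53 Å long (0.06).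

The next thing to look for is the top of the energy profile. The search for the saddle point finds that the transition state lies at 37% of the stretch of the path in which the bonds change, and judged by how far the bond changes have come, the transition state is early. The same two contacts are worth reading there: 37% into the stretch of the path in which the bonds change, the electronic energy at B3LYP-D3(BJ)/def2-SVP in the gas phase stands at 14.9 kcal/mol above the complex of the two partners; C3-C8 is 2.18 Å long (bond order 0.33), O5-C6 is 2.22 Å long (0.26).

How high is that top? The path's own level yields a barrier in electronic energy above the complex of the two partners at B3LYP-D3(BJ)/def2-SVP in the gas phase that comes to 14.9 kcal/mol. A single-point energy on the same geometries yields a barrier in electronic energy above the complex of the two partners at ωB97M-V/def2-TZVP//B3LYP-D3(BJ)/def2-SVP in the gas phase that comes to 17.8 kcal/mol.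

Beyond the saddle point the question is where each new bond passes the middle of its change. For the carbon-carbon bond, C3-C8 reaches half of its change at 47% of the stretch of the path in which the bonds change. For the carbon-oxygen bond, O5-C6 reaches half of its change at 61% of that stretch.

What remains is the product end, where the ring atoms are to be inspected once again along with the energy. There, 97% into the stretch of the path in which the bonds change, the electronic energy at B3LYP-D3(BJ)/def2-SVP in the gas phase stands at 31.2 kcal/mol below the complex of the two partners; C3-C8 is 1.54 Å long (bond order 0.97), O5-C6 is 1.50 Å long (0.94).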